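The two reactions share a partner, `[CH2:2]=[CH:3]C#N`, and differ in one group on the other molecule: the methoxy member starts from `[CH2:6]=[CH:4]/[CH:1]=[CH:8]/OC`, the acetoxy member from `[CH2:6]=[CH:4]/[CH:1]=[CH:8]/OC(C)=O`. In both, the oxygen of the varied group is attached to C8, a terminal carbon of the diene, and C8 is itself an atom that gains a bond. The opposite terminus, C6, is a methylene end. On the partner, C3 carries the cyano group and C2 is a methylene end. Two bonds form, C6-C3 and C8-C2. C4-C1 rises to a double bond, while C1-C8, C6-C4 and C3-C2 each drop to a single bond. The reacting atoms form a ring of six atoms at the transition state, and both members are exo.

From the structures alone, the methoxy oxygen would be expected to feed its lone pair freely into the diene. The forecaster reasoned that the acetoxy oxygen would share its lone pair with the ester carbonyl and act as a weaker donor. It also reasoned that this pairing of the ends would not use the donor optimally. The forecaster concluded that the methoxy member would have the lower barrier, and it expected a moderate gap between the two.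

The level is ωB97M-V/def2-TZVP//B3LYP-D3(BJ)/def2-SVP in the gas phase and the energies are given in electronic energy, unless something else is named; a barrier is counted from the separated molecules. On the ordering of the two barriers, the blind forecast that the methoxy member would have the lower barrier does not hold: the barrier in electronic energy above the separated molecules at ωB97M-V/def2-TZVP//B3LYP-D3(BJ)/def2-SVP in the gas phase for the methoxy member, 20.6 kcal/mol, is higher than that for the acetoxy member, 18.5 kcal/mol. The blind forecast of 2.5 kcal/mol for the gap by which the methoxy member would lie below the other, both barriers taken in electronic energy above the separated molecules at ωB97M-V/def2-TZVP//B3LYP-D3(BJ)/def2-SVP in the gas phase, came out 4.6 kcal/mol too large. From one member to the other, the barrier in electronic energy above the separated molecules at ωB97M-V/def2-TZVP//B3LYP-D3(BJ)/def2-SVP in the gas phase of the acetoxy member lies 2.1 kcal/mol below that of the methoxy member.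

The group stands on C8. The bond to ask about next is C8-C2, which closes at that carbon. Bond orders are Wiberg bond orders in the IAO basis, at B3LYP-D3(BJ)/def2-SVP. The two members are about the same in the C8-C2 distance, the share of its change in bond order that C6-C3 has made and the share of its change in bond order that C8-C2 has made, all at the transition state. The other new bond, C6-C3, closes at the methylene end of the diene. C6-C3 at the transition state of the acetoxy member, 2.35 Å, is longer than that bond at the transition state of the methoxy member, 2.31 Å. Within the acetoxy member, C6-C3 at the transition state of the acetoxy member, 2.35 Å, is longer than C8-C2, 2.15 Å. Within the methoxy member, C6-C3 at the transition state of the methoxy member, 2.31 Å, is longer than C8-C2, 2.17 Å. As for the place of the saddle point on the path, the transition state is early in both members.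

The products carry the new ring, with C4-C1 as its double bond, the varied group on C8 and the cyano group on C3. For the end of the step, the reaction energy in electronic energy between the separate, relaxed molecules of the two sides at ωB97M-V/def2-TZVP//B3LYP-D3(BJ)/def2-SVP in the gas phase for the acetoxy member, -48.3 kcal/mol, is lower than that for the methoxy member, -43.5 kcal/mol. Returning to the barriers, the barrier in electronic energy above the separated molecules at B3LYP-D3(BJ)/def2-SVP in the gas phase for the acetoxy member, 12.4 kcal/mol, is lower than that for the methoxy member, 14.7 kcal/mol.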